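A pyridine ring sits on one end of a chain of three carbons and a boron atom, held in a ring of its own, on the other end in `c1ccc(/[CH:7]=[CH:2]/[CH2:6][B:9]2OCCO2)nc1>>c1ccc([C@@H:7]([CH:2]=[CH2:6])[B:9]2OCCO2)nc1`. As drawn, from left to right, this step is a 1,3-borotropic shift of an allylboron compound. The pyridine ring is attached to C7 through the ring carbon next to its nitrogen, and that nitrogen carries no substituent. C7 bears one hydrogen and is joined by a double bond to C2, which also bears one hydrogen. This double bond is drawn trans, with the pyridine ring on C7 and the methylene carbon C6 on C2 at opposite sides. C6 bears two hydrogens and is singly bonded to both C2 and B9. The boron atom has three neighbours in the reactant: one carbon and two oxygens. It belongs to a five-membered ring of boron, two oxygens and two methylene carbons, and this ring stands unchanged on both sides of the arrow. Neither side carries a formal charge, and reactant and product are isomers. One bond forms and one breaks: B9-C7 forms and B9-C6 breaks. Along the chain, C6-C2 rises to a double bond and C2-C7 drops to a single bond. In the product, C7 bears four different groups: a hydrogen, the pyridine ring, the boron ring and the vinyl group made up of C2 and C6. It is drawn as a stereocentre of one defined configuration, and C6 is now a terminal methylene end. The geometries come from B3LYP-D3(BJ)/def2-SVP; the barriers, electronic energies in the gas phase, count from the reactant at its lowest located minimum. +2.1 kcal/mol: by so much this step's barrier moves from B3LYP-D3(BJ)/def2-SVP, 40.6 kcal/mol, to B3LYP-D3(BJ)/def2-TZVP, 42.7 kcal/mol. The 87 steps of its class computed alike show +2.2 kcal/mol in the median for that change, eight of ten between +1.6 kcal/mol and +2.8 kcal/mol: this step lies inside that span. For a next step of this class computed alike: add the class's median to the barrier at B3LYP-D3(BJ)/def2-SVP and allow for 0.6 kcal/mol: in eight of ten or more of these steps the sum lay that near the barrier at B3LYP-D3(BJ)/def2-TZVP. For this step the sum is 42.8 kcal/mol and the barrier at B3LYP-D3(BJ)/def2-TZVP 42.7 kcal/mol: 0.1 kcal/mol apart, within the allowance; taken as it is, the barrier at B3LYP-D3(BJ)/def2-SVP misses that at B3LYP-D3(BJ)/def2-TZVP by 2.1 kcal/mol; this step is itself among the 87 steps counted.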